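`N#CC[N+:7]([B-:4](F)(F)[CH2:5][CH:8]=[CH2:1])=[CH2:2]`

We begin with the ring of six reacting atoms at the saddle point, a chair: C1, C8, C5, B4, N7 and C2. Let us put the whole step on the board and read it slowly: `N#CC[N+:7]([B-:4](F)(F)[CH2:5][CH:8]=[CH2:1])=[CH2:2]>>N#CC[N:7]([B:4](F)F)[CH2:2][CH2:1][CH:8]=[CH2:5]`.

As drawn, from left to right, this step is a transfer of the allyl group from boron to the imine carbon within the adduct of an allylborane with an imine, over a ring of six, giving an aminoborane.

On the left, B4 carries two fluorines, the formal negative charge and the allyl group, attached through C5. N7 carries the formal positive charge, the cyanomethyl group and a double bond to the methylene carbon C2. C1 is the other end of the allyl group. Reading across the arrow, C1-C2 forms and C5-B4 breaks. C8-C5 rises to a double bond, while C1-C8 drops to a single bond. N7-C2 also drops to a single bond.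

Our structures, the saddle point and the minima on both sides, were optimised at B3LYP-D3(BJ)/def2-SVP, and every other level is a single point on them. How high is the saddle point at the level of its own geometry? What do the other levels give on these same structures? And how far does each value stand from the first?

The setting, unless another is named: electronic energy, B3LYP-D3(BJ)/def2-SVP, the gas phase, with a barrier measured from the reactant at its lowest located minimum.

We start the column with a 3.3 kcal/mol barrier at B3LYP-D3(BJ)/def2-SVP in the gas phase, in electronic energy, above the reactant at its lowest located minimum. Beneath it we write a 5.5 kcal/mol barrier at B3LYP/def2-SVP//B3LYP-D3(BJ)/def2-SVP in the gas phase, in electronic energy, above the reactant at its lowest located minimum. Keeping to the same functional family, we change the basis set and note a 2.5 kcal/mol barrier at B3LYP-D3(BJ)/6-31G(d)//B3LYP-D3(BJ)/def2-SVP in the gas phase, in electronic energy, above the reactant at its lowest located minimum. Turning to the other functional, the calculation gives a 5.1 kcal/mol barrier at ωB97X-D/def2-SVP//B3LYP-D3(BJ)/def2-SVP in the gas phase, in electronic energy, above the reactant at its lowest located minimum. The column closes with a 6.2 kcal/mol barrier at ωB97X-D/6-311+G(d,p)//B3LYP-D3(BJ)/def2-SVP in the gas phase, in electronic energy, above the reactant at its lowest located minimum.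

Now for the product side, in a second column and in the same order. It opens with a reaction energy of -27.3 kcal/mol at B3LYP-D3(BJ)/def2-SVP in the gas phase, in electronic energy, between the reactant and the product, each at its lowest located minimum. Next comes a reaction energy of -27.2 kcal/mol at B3LYP/def2-SVP//B3LYP-D3(BJ)/def2-SVP in the gas phase, in electronic energy, between the reactant and the product, each at its lowest located minimum. The third entry is a reaction energy of -28.1 kcal/mol at B3LYP-D3(BJ)/6-31G(d)//B3LYP-D3(BJ)/def2-SVP in the gas phase, in electronic energy, between the reactant and the product, each at its lowest located minimum. We add a reaction energy of -30.2 kcal/mol at ωB97X-D/def2-SVP//B3LYP-D3(BJ)/def2-SVP in the gas phase, in electronic energy, between the reactant and the product, each at its lowest located minimum. The final entry is a reaction energy of -28.0 kcal/mol at ωB97X-D/6-311+G(d,p)//B3LYP-D3(BJ)/def2-SVP in the gas phase, in electronic energy, between the reactant and the product, each at its lowest located minimum.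

With both columns in front of us, we return to the barriers and take the shifts one at a time, starting with the dispersion term. At B3LYP-D3(BJ)/def2-SVP, in electronic energy, the D3(BJ) dispersion term lowers the barrier, counted from the reactant at its lowest located minimum, by 2.2 kcal/mol.

For the change of basis set, from B3LYP-D3(BJ)/def2-SVP to B3LYP-D3(BJ)/6-31G(d)//B3LYP-D3(BJ)/def2-SVP the barrier, counted from the reactant at its lowest located minimum, moves by 0.8 kcal/mol: the two values count as about the same; both barriers are in electronic energy in the gas phase.

On to the other functional: from B3LYP-D3(BJ)/def2-SVP to ωB97X-D/def2-SVP//B3LYP-D3(BJ)/def2-SVP the barrier, counted from the reactant at its lowest located minimum, rises by 1.8 kcal/mol; both barriers are in electronic energy in the gas phase.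

For the remaining entry, from B3LYP-D3(BJ)/def2-SVP to ωB97X-D/6-311+G(d,p)//B3LYP-D3(BJ)/def2-SVP the barrier, counted from the reactant at its lowest located minimum, rises by 2.9 kcal/mol; both barriers are in electronic energy in the gas phase.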